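At the reactant end of the path stand two molecules, the nitrone `CC/[CH:9]=[N+:2](/C)[O-:8]` and the alkyne `CCO[C:1]#[CH:6]`. Read from left to right, the reaction as drawn is `CC/[CH:9]=[N+:2](/C)[O-:8].CCO[C:1]#[CH:6]>>CCO[C:1]1=[CH:6][C@H:9](CC)[N:2](C)[O:8]1`. As drawn, from left to right, this step is a 1,3-dipolar cycloaddition of a nitrone to an alkyne.

Take the nitrone. C9 carries an ethyl group and one hydrogen and is drawn with a double bond to N2. N2 carries a methyl group and the formal positive charge, and O8 carries the formal negative charge. Now the alkyne. C1 carries the ethoxy group, C6 carries a hydrogen, and a triple bond joins the two.

The drawing pairs the ends of the two partners: C9 with C6, and O8 with C1. Two bonds form, C9-C6 and O8-C1. The product holds a ring of five atoms: C1, C6, C9, N2 and O8. C9-N2 drops to a single bond, and C6-C1 is drawn as a double bond in that ring. C1 keeps the ethoxy group, C9 keeps the ethyl group and N2 keeps the methyl group. The formal charges on N2 and O8 are gone.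

The drawings give atoms and bonds; energies and bond orders enter from here on. For all that comes along the path, the level is B3LYP-D3(BJ)/def2-SVP in the gas phase, the energies are given in electronic energy and a barrier is counted from the complex of the two partners, unless something else is named. For the bonds, by bond order is meant the Wiberg bond order in the IAO basis, by charge the IAO charge.

Where on the path does the transition state lie? The transition state comes at 34% of the stretch of the path in which the bonds change. The pairs to look at there are C9 with C6 and O8 with C1: once 34% of the stretch of the path in which the bonds change lies behind, the electronic energy at B3LYP-D3(BJ)/def2-SVP in the gas phase has come to 15.4 kcal/mol above the complex of the two partners; C9-C6 measures 2.18 Å (bond order 0.33), O8-C1 measures 2.31 Å (0.23).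

How high is the barrier? The calculation finds a barrier of 15.4 kcal/mol at B3LYP-D3(BJ)/def2-SVP in the gas phase, in electronic energy, above the complex of the two partners. Beside it stands a barrier of 18.5 kcal/mol at ωB97M-V/def2-TZVP//B3LYP-D3(BJ)/def2-SVP in the gas phase, in electronic energy, above the complex of the two partners.

Is the transition state early or late? Early or late is judged here by the bond orders: on average the two forming bonds have come 28% of their way at the transition state (early under 40%, late over 60%), which makes it early; the place on the way, in per cent of the stretch, is a second measure.

Along the path the bonds change in one stage. The same four atoms, C9, C6, O8 and C1, stay in view.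

How do C9-C6 and O8-C1 stand at a point past the transition state? Once 76% of the stretch of the path in which the bonds change lies behind, the electronic energy at B3LYP-D3(BJ)/def2-SVP in the gas phase has come to 14.9 kcal/mol below the complex of the two partners; C9-C6 measures 1.63 Å (bond order 0.91), O8-C1 measures 1.82 Å (0.70). The path goes on beyond the point at 76% of that stretch: the energy there is still 33.7 kcal/mol above the minimum at the product end of the path. The step as drawn has a reaction energy of -48.6 kcal/mol at B3LYP-D3(BJ)/def2-SVP in the gas phase, in electronic energy, between the minima at the two ends of the path.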